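Which groups sit on the reacting atoms, and which stand next to them? The reaction as drawn is `C[B:4](C)[CH2:3]/[CH:7]=[CH:2]/c1ccccc1F>>C[B:4](C)[C@@H:2](c1ccccc1F)[CH:7]=[CH2:3]`. As drawn, from left to right, this step is a 1,3-borotropic shift of an allylboron compound.

What does the boron atom carry in the reactant? B4 has three carbon neighbours: two methyl groups and the methylene carbon C3. The two methyl groups stay on boron on both sides of the arrow, and neither of them bears a label. The molecule carries no formal charge.

What lies beyond the methylene carbon? C3 is joined by a single bond to C7, which bears one hydrogen atom. C7 and C2 share the double bond of the reactant, drawn trans. C2 bears one hydrogen atom and an aryl group.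

What is that aryl group? It is a benzene ring attached to C2 through one ring carbon, with a fluorine atom on the neighbouring ring carbon: an ortho-fluorophenyl group. No atom of this group bears a label, and its bonds are the same on both sides of the arrow.

Which bonds change? One bond forms, one breaks, and two others change their order. B4-C3 breaks and B4-C2 forms. C7-C2 drops to a single bond, and C3-C7 rises to a double bond. The carbons C3, C7 and C2 remain one chain throughout, and boron exchanges one end of this chain for the other.

What is new in the product? In `[CH2:3]=[CH:7][C@@H:2]([B:4](C)C)c1ccccc1F`, C2 bears boron, hydrogen, the aryl group and C7, four different groups, and is a stereocentre drawn with one configuration. The reactant has no stereocentre. C3 is now the methylene end of a terminal vinyl group.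

In this class one molecule passes through the saddle point; level, geometries and harmonic frequencies: B3LYP-D3(BJ)/def2-SVP; an ideal gas, 298.15 K, 1 atm; barriers count from the reactant at its lowest located minimum. The Gibbs free energy of activation is the electronic barrier plus the changes in zero-point energy and thermal enthalpy, plus the entropy term, which is minus the temperature times the change in entropy. A correction of +2.3 kcal/mol leads from 16.1 kcal/mol in electronic energy to 18.4 kcal/mol in free energy. By itself the entropy term is +2.5 kcal/mol: on one molecule's way to the saddle point, translation and nearly all rotation stay as they were. In the 131 reactions counted for this class the median correction is +2.8 kcal/mol, four in five from +1.4 kcal/mol to +4.1 kcal/mol; here it lies inside that range. A margin of 1.4 kcal/mol around the electronic barrier plus 2.8 kcal/mol took in at least four in five of these reactions: keep it for a further reaction. Here: 16.1 kcal/mol plus 2.8 kcal/mol makes 18.9 kcal/mol, against 18.4 kcal/mol computed: 0.5 kcal/mol apart, inside the margin.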